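Which bonds have to be made and broken in `CC/[N:5]=[C:9](\c1ccco1)[N:7](C)[C:6](C)=O>>CC[N:5](/[C:9](c1ccco1)=[N:7]/C)[C:6](C)=O`? The step drawn here, read from left to right, is a 1,3-shift of an acyl group between the two nitrogens of an amidine. C6-N5 is the bond you have to make, and C6-N7 is the bond you have to break. That is one bond formed and one bond broken, both at the same carbon, C6. What is C6? It is the carbonyl carbon of an acetyl group: it carries a methyl group and a doubly bonded oxygen, and those two stay on it on both sides of the arrow. Now take the reactant as a whole. C9 is the amidine carbon, and it has three neighbours: N5, N7 and a furan ring. That ring has five members, one of them oxygen, and it is joined to C9 through the ring carbon next to the oxygen. N5 carries an ethyl group and is joined to C9 by a double bond. N7 carries a methyl group and the acetyl group, and is joined to C9 by a single bond. What happens to the two bonds at C9? C9-N5 drops to a single bond. N7-C9 rises to a double bond. Count the atoms on each side and you find the same ones: no partner comes in, nothing leaves, and neither structure has a formal charge. And what is new in the product? You now have an acetyl group on N5, next to its ethyl group, while N7 keeps its methyl group and holds the double bond to C9.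

B3LYP-D3(BJ)/def2-SVP, gas phase, for energies, geometries and harmonic frequencies alike; in this class one molecule passes through the saddle point, and both barriers count from the reactant at its lowest located minimum. Zero-point energy is what a molecule's vibrations keep at absolute zero; a barrier takes in its change from starting point to saddle point. This reaction's barrier: 30.6 kcal/mol in electronic energy, 29.2 kcal/mol with zero-point energy; the correction is -1.4 kcal/mol. Over 59 counted reactions of the class: a median of -1.7 kcal/mol, -2.0 kcal/mol to -1.4 kcal/mol for four in five. For a further reaction of the class: its electronic barrier less 1.7 kcal/mol, margin 0.3 kcal/mol: enough in at least four of five counted reactions. 30.6 kcal/mol less 1.7 kcal/mol leaves 28.9 kcal/mol; computed: 29.2 kcal/mol; the gap, 0.3 kcal/mol, lies inside the margin.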